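Question: which bonds are made and broken in `[BH3-:3][NH3+:4].COC/[N:5]=[CH:6]/c1ccccc1>>[BH2:3][NH2:4].COC[NH:5][CH2:6]c1ccccc1`, and what does the barrier of this step come to? H4-N5 and H3-C6 have to be made, and H4-N4 and B3-H3 have to be broken. The step drawn here, read from left to right, is a transfer of two hydrogens from an amine borane to an imine. The amine borane is a neutral molecule, drawn with a negative formal charge on B3 and a positive one on N4, and these two atoms are joined by the B3-N4 bond. B3 bears three hydrogens, H3 among them, and N4 bears three, H4 among them. The imine has the double bond C6-N5. N5 carries a methoxymethyl group through its methylene carbon, and C6 carries a phenyl group and one hydrogen. C6-N5 drops to a single bond. In the amine product, N5 bears the former H4 and is joined to C6 and to the methylene carbon of the methoxymethyl group, and C6 is now a methylene carbon bearing the former H3, its original hydrogen and the phenyl group. In the other product, B3 and N4 each bear two hydrogens, and both are drawn without formal charge. No structure was relaxed in a solvent model: each such model acts on the gas-phase geometries as they are; every barrier here is an electronic energy at B3LYP-D3(BJ)/def2-SVP; barriers are heights above the separated molecules. This step's barrier stands at 5.9 kcal/mol in the gas phase and at 11.5 kcal/mol in a conductor-like polarizable continuum model of toluene, and the shift is +5.6 kcal/mol. Among the steps counted for the class, 117 in all, the median of the shifts is +5.2 kcal/mol, and +3.7 kcal/mol to +6.1 kcal/mol is the span of eight in ten; this step is one of the counted; it lies within that span. For a further step that belongs to this class, the estimate of the barrier in the conductor-like model of toluene is the value in the gas phase plus 5.2 kcal/mol, in most cases within 1.5 kcal/mol (so far does the span reach from its median); the margin speaks of the shift alone and leaves open whether the continuum model is right. With this step's own numbers the rule reads 5.9 kcal/mol plus 5.2 kcal/mol, or 11.1 kcal/mol; in the conductor-like model of toluene the calculation finds 11.5 kcal/mol; the two lie 0.4 kcal/mol apart, inside the margin; without the 5.2 kcal/mol of the rule the gap is 5.6 kcal/mol.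

How often such an estimate holds was counted on some computed cases of the class; for further cases it may hold less often.

B3LYP-D3(BJ)/def2-SVP puts this step's gas-phase barrier too low: on the same geometries ωB97M-V/def2-TZVP gives 13.1 kcal/mol.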